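The drawing comes first: `C1C[N+:5]([O-:4])=[CH:6]C1.COCC[C:1]#[CH:8]>>COCC[C:1]1=[CH:8][C@@H:6]2CCC[N:5]2[O:4]1`. The forecaster thought of a three-atom dipole on O4, N5 and C6 adding across the triple bond.

As drawn, from left to right, this step is a 1,3-dipolar cycloaddition of a nitrone to an alkyne.

Partner A is `[O-:4][N+:5]1=[CH:6]CCC1`, which bears O4, N5 and C6, and partner B is `[CH:8]#[C:1]CCOC`, which bears C1 and C8.

I read the drawing for myself now. The ring of partner A has five atoms: N5, C6 and three methylene carbons. O4 is bonded to N5. N5 carries the formal plus charge and O4 the formal minus charge. Partner B ends in C8, which carries a hydrogen. C1 carries the methoxyethyl chain. Two bonds must form: C6-C8 and O4-C1. So a new ring of five atoms closes from O4, N5, C6, C8 and C1. It shares N5 and C6 with the old ring. C6-N5 drops to a single bond. C8-C1 is drawn triple on the left and double on the right.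

What would somebody with only this drawing say? The forecaster reasoned that the dipole was polarized. It reasoned that this should put the carbon-carbon contact ahead of the oxygen-carbon contact. The C6-C8 distance would then be the shorter of the two, and O4-C1 would be somewhat longer. The forecaster judged an unactivated alkyne a weak dipolarophile. It thought the cyclic nitrone fairly reactive because its carbon end carried only one substituent. The forecaster inferred a barrier height from those two points. The forecaster pictured both forming bonds still long and the triple bond only partly bent. It concluded that the transition state would be central.

Now I open the calculation. I go straight to the saddle point. In the calculation it has a single imaginary frequency of 432i cm-1. The path runs in one stage. I look into that mode next. C6-C8 makes up 59% of the stretching of the two forming bonds in the imaginary mode, and O4-C1 makes up 41% of the stretching of the two forming bonds in the imaginary mode.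

I commit to distances now. The optimised structure has C6-C8 at 2.15 Å at the transition state. The forecast of 2.20 Å for C6-C8 proved 0.05 Å too long, which counts as a hit.

I move to the oxygen end of the new ring. There the computed geometry shows O4-C1 at 2.16 Å. The forecast of 2.35 Å for O4-C1 proved 0.19 Å too long.

For scale I take the finished ring, with C6-C8 at 1.51 Å at the product end of the path and O4-C1 at 1.37 Å.

One definition before I go on: by bond order is meant the Wiberg bond order in the IAO basis, by charge the IAO charge, at B3LYP-D3(BJ)/def2-SVP. At the saddle point I count C6-C8 with a bond order of 0.36 at the transition state and O4-C1 with a bond order of 0.29. Inside the two partners I count C6-N5 with a bond order of 1.35, C8-C1 with a bond order of 2.48 and O4-N5 with a bond order of 1.23.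

How far have the new bonds come? C6-C8 stands at 36% of its change in bond order, and O4-C1 stands at 27% of its change in bond order. The two forming bonds have made 32% of their change in bond order on average. The blind forecast that the transition state would be central does not hold: the saddle point is early.

Now the energies, and I fix the convention: unless the sentence names something else, read every energy as electronic energy at ωB97M-V/def2-TZVP on geometries from B3LYP-D3(BJ)/def2-SVP in the gas phase and every barrier as measured from the complex of the two partners.

I line up the frontier orbitals of the two partners. One pairing is a gap of 6.8 eV from the HOMO of partner A to the LUMO of partner B at B3LYP-D3(BJ)/def2-SVP. The other is a gap of 6.6 eV from the HOMO of partner B to the LUMO of partner A at B3LYP-D3(BJ)/def2-SVP.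

The overall step comes next. The calculation puts it at a -42.6 kcal/mol reaction energy at ωB97M-V/def2-TZVP//B3LYP-D3(BJ)/def2-SVP in the gas phase, in electronic energy, between the minima at the two ends of the path.

Then the price of the saddle point. I split it into what each molecule pays and what their contact returns. The electronic distortion energy of partner A at B3LYP-D3(BJ)/def2-SVP in the gas phase, 13.6 kcal/mol, is larger than that of partner B, 11.7 kcal/mol. The 13.6 kcal/mol of electronic energy to distort partner A, the 11.7 kcal/mol of electronic energy to distort partner B and the electronic interaction energy of -18.0 kcal/mol between them add up to the barrier of 7.3 kcal/mol in electronic energy above the separated molecules at B3LYP-D3(BJ)/def2-SVP in the gas phase.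

One number remains, and it is the one I came for. The calculation arrives at a 19.7 kcal/mol barrier at ωB97M-V/def2-TZVP//B3LYP-D3(BJ)/def2-SVP in the gas phase, in electronic energy, above the complex of the two partners. The blind forecast of 17.0 kcal/mol for the barrier in electronic energy above the complex of the two partners at ωB97M-V/def2-TZVP//B3LYP-D3(BJ)/def2-SVP in the gas phase proved 2.7 kcal/mol too low.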